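Look at the reaction as drawn, and read off which groups sit on or next to the reacting atoms: `COC(=O)[C@@]1(CO)C[C@:8]2(C)[N:3]=[N:4][C@H:6]1[N:2]=[N:1]2>>COC(=O)[C@@]1(CO)C[C:8](C)=[N:3][N:4]=[CH:6]1.[N:2]#[N:1]`. As drawn, from left to right, this step is a retro-Diels-Alder loss of dinitrogen from the bicyclic adduct of an azine and an alkene. What sits at C8? You find a methyl group, a ring methylene, and the nitrogens N1 and N3. And at C6? You find one hydrogen, the nitrogens N2 and N4, and a quaternary ring carbon. That quaternary carbon carries a methyl ester group and a hydroxymethyl group, and the ring methylene links it to C8. What does that make the reactant? It is one bicyclic molecule with C8 and C6 as its bridgeheads, joined by three bridges of two atoms each. One bridge is N1 and N2, joined by a double bond; another is N3 and N4, also joined by a double bond; the third is the quaternary carbon and the methylene. Which bonds break? C8-N1 and N2-C6 break, and you can see that these are the links that tie the N1 and N2 bridge to the bridgeheads. What leaves? N1 and N2 depart as dinitrogen, with N1-N2 now a triple bond. And what about the other product? There, C8-N3 rises to a double bond, C6-N4 rises to a double bond, and N4-N3 drops to a single bond. You now have a single six-membered ring with two neighbouring nitrogens in it. The geometries come from B3LYP-D3(BJ)/def2-SVP; the barriers, electronic energies in the gas phase, count from the reactant at its lowest located minimum. From M06-2X/def2-TZVP to ωB97M-V/def2-TZVP this step's barrier goes from 9.8 kcal/mol to 11.2 kcal/mol: by +1.4 kcal/mol. The class's own record, 376 steps computed alike: a median move of +1.3 kcal/mol, eight of ten from +1.2 kcal/mol to +1.5 kcal/mol: this step lies inside that span. What carries over to a next step computed alike is the barrier at M06-2X/def2-TZVP plus the class's median, with an allowance of 0.2 kcal/mol, as an estimate of the barrier at ωB97M-V/def2-TZVP: of the steps counted, eight of ten or more bear that out. This step's own barriers, 9.8 kcal/mol at M06-2X/def2-TZVP and 11.2 kcal/mol at ωB97M-V/def2-TZVP, differ by 1.4 kcal/mol; adding the median gives 11.1 kcal/mol and leaves 0.1 kcal/mol: within the allowance. The 376 steps counted include this step.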